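Note to self: one ring, two groups. Start with the two reactants, `O=[C:9]1[CH2:6]/[C:7](=C/c2ccncc2)[O:3]1` for the 4-pyridyl member and `O=[C:9]1[CH2:6]/[C:7](=C/OC(F)(F)F)[O:3]1` for the trifluoromethoxy member. Each has a ring of four atoms, a lactone with an exocyclic double bond. Inside the ring, O3 is bonded to the carbonyl carbon C9 and to C7, and the methylene C6 links C9 to C7. C7 carries the exocyclic double bond, and the outer carbon of that double bond carries the varied group. The change sits next to a reacting atom, and everything else in the two molecules is identical.

Now the step as drawn: `O=[C:9]1[CH2:6]/[C:7](=C/c2ccncc2)[O:3]1>>O=[C:9]=[CH2:6].C(c1ccncc1)=[C:7]=[O:3]`, and with the other group, `O=[C:9]1[CH2:6]/[C:7](=C/OC(F)(F)F)[O:3]1>>O=[C:9]=[CH2:6].FC(F)(F)OC=[C:7]=[O:3]`. C6-C7 and C9-O3 break. C6-C9 rises to a double bond, and O3-C7 rises to a double bond. Parent ketene comes from C9 and C6, and a substituted ketene comes from C7 and O3, with the varied group on its terminal carbon.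

The forecaster reasoned that the group would act on the cumulene forming at C7. The forecaster expected the 4-pyridyl ring to conjugate with that cumulene and pass negative character toward its nitrogen. The forecaster thought the trifluoromethyl group would damp the oxygen lone pair of the other member and leave little conjugative help. The forecaster expected the 4-pyridyl member to have the lower barrier and guessed a size for the gap.

Unless something else is named, an energy here is an electronic energy at ωB97M-V/def2-TZVP on geometries from B3LYP-D3(BJ)/def2-SVP in the gas phase, and a barrier is counted from the reactant at its lowest located minimum. The blind forecast that the 4-pyridyl member would have the lower barrier holds: the barrier in electronic energy above the reactant at its lowest located minimum at ωB97M-V/def2-TZVP//B3LYP-D3(BJ)/def2-SVP in the gas phase for the 4-pyridyl member, 44.9 kcal/mol, is lower than that for the trifluoromethoxy member, 46.8 kcal/mol. On the size of the gap, the blind forecast of 3.0 kcal/mol for the gap by which the 4-pyridyl member would lie below the other, both barriers taken in electronic energy above the reactant at its lowest located minimum at ωB97M-V/def2-TZVP//B3LYP-D3(BJ)/def2-SVP in the gas phase, came out 1.1 kcal/mol too large, which counts as a hit. In the calculation, the barrier in electronic energy above the reactant at its lowest located minimum at ωB97M-V/def2-TZVP//B3LYP-D3(BJ)/def2-SVP in the gas phase of the 4-pyridyl member lies 1.9 kcal/mol below that of the trifluoromethoxy member.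

On to the transition state of each member. Bond orders are Wiberg bond orders in the IAO basis, at B3LYP-D3(BJ)/def2-SVP. The transition state is central in both members. The group stands on the carbon attached to C7. C6-C7 is the bond to look at, then C9-O3. The two members are about the same in the C6-C7 distance, the C9-O3 distance, the mean share of their change in bond order that the two breaking bonds have made and the synchronicity, all at the transition state. Each member also has its own pair of breaking bonds to set against each other. At the transition state of the 4-pyridyl member, C6-C7 is less advanced than C9-O3, and at the transition state of the trifluoromethoxy member, C9-O3 is further along than C6-C7.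

Where the step ends: both members arrive at two separate ketenes, parent ketene being common to both. The reaction energy in electronic energy between the separate, relaxed molecules of the two sides at ωB97M-V/def2-TZVP//B3LYP-D3(BJ)/def2-SVP in the gas phase for the trifluoromethoxy member, 34.5 kcal/mol, is higher than that for the 4-pyridyl member, 27.3 kcal/mol.

Final comparison, at the geometry's own level: the barrier in electronic energy above the reactant at its lowest located minimum at B3LYP-D3(BJ)/def2-SVP in the gas phase for the 4-pyridyl member, 43.5 kcal/mol, is lower than that for the trifluoromethoxy member, 46.5 kcal/mol.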